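The groups at the reacting atoms can be read directly from the reaction as drawn, `N#CC[N:9]=[N+:8]=[N-:3].CO[C:4]#[C:7]C>>CO[c:4]1[n:3][n:8][n:9](CC#N)[c:7]1C`. In the azide `N#CC[N:9]=[N+:8]=[N-:3]`, N9 carries a methylene carbon that bears the cyano group, N8 is the central nitrogen with the formal positive charge, and N3 is the unsubstituted terminal nitrogen with the formal negative charge. In the alkyne `CO[C:4]#[C:7]C`, the two ends of the triple bond C7-C4 carry different groups: C4 bears the methoxy group through its oxygen, and C7 bears a methyl group. The step drawn here, read from left to right, is a 1,3-dipolar cycloaddition of an azide to an alkyne. Two bonds form: N9-C7 joins the substituted azide nitrogen to the methyl-bearing alkyne carbon, and N3-C4 joins the terminal azide nitrogen to the methoxy-bearing alkyne carbon. The product `CO[c:4]1[n:3][n:8][n:9](CC#N)[c:7]1C` has a new five-membered ring closed by these two bonds, and the formal charges drawn on N8 and N3 are gone. Gas phase, electronic energies, barriers from the complex of the two partners; the geometries come from B3LYP-D3(BJ)/def2-SVP. -2.7 kcal/mol: by so much this step's barrier moves from M06-2X/def2-TZVP, 31.3 kcal/mol, to ωB97M-V/def2-TZVP, 28.6 kcal/mol. The 34 steps of its class computed alike show -2.3 kcal/mol in the median for that change, eight of ten between -2.7 kcal/mol and -1.9 kcal/mol: this step lies at the lower edge of that span. For a next step computed alike expect the barrier at ωB97M-V/def2-TZVP within 0.4 kcal/mol of its barrier at M06-2X/def2-TZVP plus the class's median: eight of ten or more of the counted steps lay inside. Left as it stands, this step's 31.3 kcal/mol at M06-2X/def2-TZVP lies 2.7 kcal/mol from its barrier at ωB97M-V/def2-TZVP; the sum with the median, 29.0 kcal/mol, is 0.4 kcal/mol off, within the allowance. This step is itself among the 34 steps counted.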